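`CC(C)(C)[CH:1]=[CH2:9].C[C:5](=[O:4])[O:6][OH:3]`

C9-O3, C1-O3 and H3-O4 must form, and O3-H3 and O3-O6 must break, in `CC(C)(C)[CH:1]=[CH2:9].C[C:5](=[O:4])[O:6][OH:3]>>CC(C)(C)[C@@H:1]1[CH2:9][O:3]1.C[C:5]([OH:4])=[O:6]`.

The step drawn here, read from left to right, is an epoxidation of an alkene by a peracid (the Prilezhaev reaction).

What are the two molecules on the left? The first is an alkene with its double bond between C1 and C9. C1 carries one hydrogen and a carbon bearing three methyl groups, and C9 carries two hydrogens. The second is peracetic acid. Its C5 carries a methyl group, is double-bonded to O4 and single-bonded to O6, and O6 is joined to O3, which bears H3.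

What stands on the right? One product is an epoxide, a three-membered ring of two carbons and one oxygen. The oxygen of that ring is O3, which leaves O6 and bridges C1 and C9, and C9-C1 drops to a single bond. In the epoxide, C1 is a stereocentre, drawn as one configuration. The other product is acetic acid, which holds O4 and O6 on C5.

How do the atoms of the acid rearrange? H3 passes from O3 to O4. C5-O4 drops to a single bond, and O6-C5 rises to a double bond.

A reaction energy is the difference between the separate, relaxed molecules of the two sides; all energies are electronic energies in the gas phase; only the level of the energy changes: the geometries are those of B3LYP-D3(BJ)/def2-SVP.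

From B3LYP-D3(BJ)/def2-SVP to B3LYP-D3(BJ)/def2-TZVP this step's reaction energy goes from -49.1 kcal/mol to -46.1 kcal/mol: the reaction energy shifts by +3.0 kcal/mol.

In this class, with 503 steps counted, shifts run from +2.3 kcal/mol to +3.4 kcal/mol in eight cases of ten, with a median of +2.8 kcal/mol; this step, one of those counted, lies inside that span.

As to a further step of the class, add 2.8 kcal/mol to its reaction energy at B3LYP-D3(BJ)/def2-SVP to estimate the one at B3LYP-D3(BJ)/def2-TZVP, with a margin of 0.6 kcal/mol (how far the span above reaches from its median); what the margin covers is the shift's spread among the counted steps, not the error of either level.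

This step by the rule: -49.1 kcal/mol plus 2.8 kcal/mol comes to -46.3 kcal/mol; the value computed at B3LYP-D3(BJ)/def2-TZVP is -46.1 kcal/mol, 0.2 kcal/mol away, inside the margin.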